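Read off the structures as drawn, the step is `CC(C)C[CH:8]=[CH2:2].C[C:9](=[O:10])[O:1][OH:3]>>CC(C)C[C@H:8]1[CH2:2][O:3]1.C[C:9]([OH:10])=[O:1]`. The step drawn here, read from left to right, is an epoxidation of an alkene by a peracid (the Prilezhaev reaction). The alkene `[CH2:2]=[CH:8]CC(C)C` carries its double bond between C8 and C2. C2 is a terminal methylene end with two hydrogens and no other group. C8 bears one hydrogen and a branched chain of four carbons: a methylene group attached directly to C8, then a carbon with two methyl groups. The peracid `C[C:9](=[O:10])[O:1][OH:3]` is peracetic acid. Its reacting atoms run in a chain from C9 through O1 and O3 to H3: O3 is the terminal oxygen, bonded to O1 and to H3, and O1 is bonded to C9. C9 is the carbonyl carbon; it bears a methyl group and the doubly bonded O10. Three bonds form and two break in the same step. O3 passes to the alkene: C2-O3 forms and C8-O3 forms, while O3-O1 breaks. C2-C8 drops to a single bond. H3 passes from O3 to O10: O3-H3 breaks and H3-O10 forms. In the acid part, C9-O10 drops to a single bond and O1-C9 rises to a double bond. The new ring in `CC(C)C[C@H:8]1[CH2:2][O:3]1` is a three-membered ring of C8, C2 and O3, in which O3 bears no hydrogen; C8 keeps its hydrogen and its chain, and C2 its two hydrogens. The other product, `C[C:9](=[O:1])[OH:10]`, is acetic acid, with O1 as the carbonyl oxygen and O10 as the hydroxyl oxygen bearing H3. Electronic energies in the gas phase, barriers from the separated molecules; both levels on geometries from B3LYP-D3(BJ)/def2-SVP. From M06-2X/def2-TZVP to ωB97M-V/def2-TZVP this step's barrier goes from 27.8 kcal/mol to 23.8 kcal/mol: by -4.0 kcal/mol. Over 176 steps of the class, computed alike, that change has a median of -3.9 kcal/mol; its middle eight tenths run from -4.4 kcal/mol to -3.1 kcal/mol: this step lies inside that span. For a next step of this class computed alike: add the class's median to the barrier at M06-2X/def2-TZVP and allow for 0.8 kcal/mol: in eight of ten or more of these steps the sum lay that near the barrier at ωB97M-V/def2-TZVP. For this step too the sum came within the allowance: 23.9 kcal/mol, 0.1 kcal/mol from its barrier at ωB97M-V/def2-TZVP; without the median added the miss is 4.0 kcal/mol; this step is itself among the 176 steps counted.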